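`C[Si](C)(C)[N:1]=[N+:2]=[N-:4].Fc1cc(F)cc([C:5]#[CH:9])c1>>C[Si](C)(C)[n:1]1[n:2][n:4][cH:9][c:5]1-c1cc(F)cc(F)c1`

`N#CC[N:1]=[N+:2]=[N-:4].Fc1cc(F)cc([C:5]#[CH:9])c1>>N#CC[n:1]1[n:2][n:4][cH:9][c:5]1-c1cc(F)cc(F)c1`

The pair shown is made of two reactions of a single class: each time, from left to right as drawn, a 1,3-dipolar cycloaddition of an azide to an alkyne.

The single change between the two structures is the group on N1: the trimethylsilyl member has a trimethylsilyl group there, the cyanomethyl member a cyanomethyl group. On the left-hand side of each reaction stand two molecules. One is the azide of that member, a chain N1, N2, N4 with a formal positive charge on N2 and a formal negative charge on N4. The other, shared by both members, is a terminal alkyne: C5 carries a benzene ring with two fluorine substituents, and C9 carries hydrogen. On the right-hand side stands one molecule. Two bonds form, N1-C5 and N4-C9, and they close a five-membered aromatic ring of N1, N2, N4, C9 and C5. The triple bond between C5 and C9 is gone. Gone as well are the cumulated double bonds of the azide chain and its two formal charges. In the trimethylsilyl member, silicon is bonded directly to N1 and bears three methyl groups. In the cyanomethyl member, a methylene carbon is bonded directly to N1, and the cyano group stands on that methylene carbon. On both sides of each reaction the group sits on N1, an atom whose bonds change; on the right-hand side N1 is the ring neighbour of C5, the carbon bearing the fluorinated benzene ring.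

The reaction energies compared are electronic ones, for the gas phase; the structures of reactants and products were optimised once, at B3LYP-D3(BJ)/def2-SVP, and both levels use them; lower means further towards the negative; at 1.0 kcal/mol or less apart, two reaction energies are too close to call; for both members the reaction energy is taken between the separate, relaxed molecules of the two sides, right-hand side less left-hand side.

The trimethylsilyl member's reaction energy at B3LYP-D3(BJ)/def2-SVP amounts to -66.1 kcal/mol, the cyanomethyl member's to -73.4 kcal/mol; the two differ by 7.3 kcal/mol, with the cyanomethyl member the lower.

At B3LYP-D3(BJ)/def2-TZVP, -57.8 kcal/mol is computed as the reaction energy of the trimethylsilyl member, -65.0 kcal/mol as that of the cyanomethyl member: a difference of 7.2 kcal/mol, and the cyanomethyl member lies lower.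

Run the cyanomethyl member's reaction forwards and the trimethylsilyl member's backwards, on paper: the energy of that exchange is the cyanomethyl member's reaction energy less the trimethylsilyl member's.

As the level changes, the trimethylsilyl member's reaction energy shifts by +8.3 kcal/mol, the cyanomethyl member's by +8.4 kcal/mol; the difference was -7.3 kcal/mol and becomes -7.2 kcal/mol: a change of 0.1 kcal/mol.

The count for this class covers 697 pairs built from 504 reactions: this change of level shifts a reaction energy by 8.3 kcal/mol and the difference within a pair by 0.5 kcal/mol, median sizes; in eight pairs out of ten the difference changes by at most 0.9 kcal/mol; 438 pairs can be ranked at B3LYP-D3(BJ)/def2-SVP, and at B3LYP-D3(BJ)/def2-TZVP the ranking is unchanged in 390, reversed in none and lost, as too close, in 48; this pair is one of the pairs counted for the class.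

For one more pair from the class, no correction is applied: the difference at B3LYP-D3(BJ)/def2-SVP is taken over at B3LYP-D3(BJ)/def2-TZVP, and eight times out of ten that misses by 0.9 kcal/mol or less; the ranking is kept in 390 of 438 ranked pairs; single reaction energies are shifted at least twice as much, 8.3 kcal/mol against 0.5 kcal/mol in the median; the counts compare one setting with the other and give no verdict on either level.

For this pair the rule is off by 0.1 kcal/mol, a miss within the 0.9 kcal/mol that covers eight pairs in ten; the ranking is the same both times: the cyanomethyl member lies lower at B3LYP-D3(BJ)/def2-SVP and at B3LYP-D3(BJ)/def2-TZVP.

How often such an estimate holds was counted on some computed cases of the class; for further cases it may hold less often.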